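Faced with `COC(=O)C[N+:2](=[CH2:4])[O-:5].FC(F)[C:6]#[CH:9]>>COC(=O)C[N:2]1[CH2:4][CH:9]=[C:6](C(F)F)[O:5]1`, the forecaster thought that the unsubstituted methylene end C4 should be open and fairly nucleophilic at carbon. As drawn, from left to right, this step is a 1,3-dipolar cycloaddition of a nitrone to an alkyne. Partner A is `[CH2:4]=[N+:2]([O-:5])CC(=O)OC`, which bears N2, C4 and O5, and partner B is `[CH:9]#[C:6]C(F)F`, which bears C6 and C9.

In partner A, N2 is joined to both C4 and O5 and bears the formal positive charge, O5 bears the formal negative charge, and a methylene link connects N2 to the ester group. Partner B is a terminal alkyne: C9 bears a hydrogen, and C6 bears the difluoromethyl group. In the product, C4 is bonded to C9 and O5 to C6, and the five atoms N2, C4, C9, C6 and O5 make up a ring. Two bonds form, C4-C9 and O5-C6. C4-N2 drops to a single bond, and the ring has a double bond between C9 and C6.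

The forecaster reasoned that the difluoromethyl group should lower the orbitals of the alkyne and make partner B the acceptor. It reasoned that the filled orbital of partner A should therefore feed the empty orbital of partner B. It thought that the terminal carbon C9 should be the more electrophilic alkyne carbon for C4 to attack, and, probably mistakenly, that the empty orbital should have its larger coefficient at C6; that coefficient more likely lies at C9. The forecaster expected the oxygen-carbon bond to form more slowly because the difluoromethyl group stands on C6. It expected a transition state with C4-C9 the shorter of the two forming bonds and O5-C6 the longer, and it guessed one length for each. The forecaster thought that the electron-poor alkyne and the open nitrone carbon should lower the barrier against that of an unactivated alkyne. It argued that the loss of translational and rotational freedom should add to the electronic barrier. It guessed one figure for the free-energy barrier. The forecaster reasoned that the forming bonds should still be long at the saddle point, and it judged that the transition state would be central.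

Now the calculated path. The path has a single stage. Its saddle point carries a single imaginary frequency of 401i cm-1. C4-C9 makes up 68% of the stretching of the two forming bonds in the imaginary mode, and O5-C6 makes up 32% of the stretching of the two forming bonds in the imaginary mode.

How far apart are the reacting ends at that point? The optimised structure has C4-C9 at 2.20 Å at the transition state. The forecast of 2.20 Å for C4-C9 was exactly right, which counts as a hit. Across the forming ring, the calculation finds O5-C6 at 2.15 Å. The forecast of 2.40 Å for O5-C6 was 0.25 Å too long. The finished ring has C4-C9 at 1.51 Å at the product end of the path and O5-C6 at 1.36 Å.

How much of each forming bond exists at the saddle point? By bond order is meant the Wiberg bond order in the IAO basis, by charge the IAO charge, at B3LYP-D3(BJ)/def2-SVP. The computed structure has a bond order of 0.34 for C4-C9 at the transition state and a bond order of 0.28 for O5-C6. The bonds already present stand at a bond order of 1.41 for C4-N2, a bond order of 2.52 for C9-C6 and a bond order of 1.24 for N2-O5. C4-C9 has covered 33% of the way to its product bond order, and O5-C6 has covered 26% of the way to its product bond order. The two forming bonds have made 29% of their change in bond order on average, with a synchronicity of 0.88 at the transition state. The blind forecast that the transition state would be central does not hold: the saddle point is early.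

Which way has charge gone between the two molecules? Partner A has given up 0.06 e of charge at the transition state, and partner B has taken up 0.06 e of charge at the transition state. Atom by atom, partner A has C4 with a charge of -0.26 e at the reactant end of the path and C4 with a charge of -0.18 e at the transition state. Its oxygen has O5 with a charge of -0.50 e at the reactant end of the path and O5 with a charge of -0.43 e at the transition state. Partner B has C9 with a charge of -0.18 e at the reactant end of the path and C9 with a charge of -0.22 e at the transition state. Its substituted carbon has C6 with a charge of -0.06 e at the reactant end of the path and C6 with a charge of -0.03 e at the transition state.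

Energy comes next, and what follows is free energy (low modes after Grimme, 1 M) at ωB97M-V/def2-TZVP on geometries from B3LYP-D3(BJ)/def2-SVP in the gas phase wherever nothing else is named, with each barrier counted from the separated molecules. Bringing the nitrone into its saddle-point shape demands an electronic distortion energy of partner A of 12.4 kcal/mol at B3LYP-D3(BJ)/def2-SVP in the gas phase. The other side requires an electronic distortion energy of partner B of 8.8 kcal/mol at B3LYP-D3(BJ)/def2-SVP in the gas phase. Between the two acts an electronic interaction energy of -20.4 kcal/mol between the two distorted partners at the transition state at B3LYP-D3(BJ)/def2-SVP in the gas phase.

Where does the path end, and how high is it? Over the whole step the calculation gives a reaction energy of -40.5 kcal/mol in free energy (low modes after Grimme, 1 M) between the separate, relaxed molecules of the two sides at ωB97M-V/def2-TZVP//B3LYP-D3(BJ)/def2-SVP in the gas phase. The step faces a barrier in free energy (low modes after Grimme, 1 M) above the separated molecules at ωB97M-V/def2-TZVP//B3LYP-D3(BJ)/def2-SVP in the gas phase that comes to 19.8 kcal/mol. The blind forecast of 23.0 kcal/mol for the barrier in free energy (low modes after Grimme, 1 M) above the separated molecules at ωB97M-V/def2-TZVP//B3LYP-D3(BJ)/def2-SVP in the gas phase was 3.2 kcal/mol too high.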